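Which atoms join, and which bonds change, in the step `CC[N+:4](=[CH2:9])[O-:2].O=C(C(F)(F)F)[CH:6]=[CH2:7]>>CC[N:4]1[CH2:9][CH2:7][C@H:6](C(=O)C(F)(F)F)[O:2]1`?

In `CC[N+:4](=[CH2:9])[O-:2]`, N4 bears an ethyl group and a formal positive charge, O2 is bonded to N4 and bears a formal negative charge, and C9 is a methylene end double-bonded to N4. In `O=C(C(F)(F)F)[CH:6]=[CH2:7]`, C7 is a methylene end double-bonded to C6, and C6 bears one hydrogen and the trifluoroacetyl group, whose carbonyl carbon carries the trifluoromethyl group. The step drawn here, read from left to right, is a 1,3-dipolar cycloaddition of a nitrone to an alkene.

The product is `CC[N:4]1[CH2:9][CH2:7][C@H:6](C(=O)C(F)(F)F)[O:2]1`, a neutral molecule with a saturated ring of five atoms: N4, C9, C7, C6 and O2. Two bonds form. C9-C7 is a new bond between the two methylene ends, and O2-C6 is a new bond between the oxygen of the nitrone and the carbon that bears the trifluoroacetyl group. C9-N4 drops to a single bond, and C7-C6 drops to a single bond. N4 and O2 carry no formal charge on the product side. The ethyl group is on ring atom N4. C6 has four different neighbours, namely O2, C7, one hydrogen and the trifluoroacetyl group, and it is drawn with a defined configuration.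

The geometries come from B3LYP-D3(BJ)/def2-SVP and stay the same at both levels; the comparison is of electronic energies in the gas phase; reaction energies are differences between the separate, relaxed molecules of the two sides. From B3LYP-D3(BJ)/def2-SVP to ωB97M-V/def2-TZVP this step's reaction energy goes from -29.6 kcal/mol to -32.2 kcal/mol; that is a shift of -2.6 kcal/mol. For this class (482 counted steps), shifts run from -6.0 kcal/mol to -2.4 kcal/mol in eight cases of ten, with a median of -3.8 kcal/mol; among those counted, this step lies inside that span. Given a further step of the class, the estimate of the reaction energy at ωB97M-V/def2-TZVP is the value at B3LYP-D3(BJ)/def2-SVP less 3.8 kcal/mol, usually to within 2.2 kcal/mol, as far as that span reaches from the median; what the margin covers is the shift's spread among the counted steps, not the error of either level. Applied to this step, the rule turns -29.6 kcal/mol into -33.4 kcal/mol (less 3.8 kcal/mol), where ωB97M-V/def2-TZVP gives -32.2 kcal/mol, 1.2 kcal/mol away, inside the margin.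

How often such an estimate holds was counted on some computed cases of the class; for further cases it may hold less often.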